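Consider the reactant end of the path, the open-chain species `C[C:3](=[O:5])[N-:6][N+:8]#[C:9]c1cc(F)cc(F)c1`. Its chain runs from C3 through N6 and N8 to C9. C3 carries a methyl group and a double bond to O5, N6 bears a formal negative charge, N8 a formal positive charge, and C9 is triply bonded to N8 and carries a phenyl ring with fluorine at both meta positions. O5 and C9 stand at the two ends of the chain O5, C3, N6, N8, C9, and nothing joins them in the drawing.

The whole step is drawn as `C[C:3](=[O:5])[N-:6][N+:8]#[C:9]c1cc(F)cc(F)c1>>C[c:3]1[o:5][c:9](-c2cc(F)cc(F)c2)[n:8][n:6]1`. The step drawn here, read from left to right, is a ring closure of an N-acyl nitrile imine to a 1,3,4-oxadiazole. The right-hand side holds a five-membered ring, and the formal charges are gone. Its ring atoms are C3, O5, C9, N8 and N6, with the methyl group on C3 and the difluorophenyl ring on C9. One bond forms, C9-O5. In the drawing, C3-O5 drops to a single bond and N6-C3 rises to a double bond. C9-N8 is drawn triple on the left and double in the ring. N6 and N8 stay bonded to each other on both sides, and C3 stays bonded to O5 and N6. The fluorine atoms and the methyl group take no part in the bonds that the drawing changes.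

What stays open is where the transition state lies, how high it stands, and how the new bond develops along the path. Throughout, barriers are counted from the minimum at the reactant end of the path; unless something else is named they are given in electronic energy, in the gas phase, at B3LYP-D3(BJ)/def2-SVP. For the bonds, by bond order is meant the Wiberg bond order in the IAO basis.

The atoms to watch are C9 and O5: at 1% of the stretch of the path in which the bonds change the electronic energy at B3LYP-D3(BJ)/def2-SVP in the gas phase is 4.6 kcal/mol above the minimum at the reactant end of the path, with C9-O5 at 2.59 Å (bond order 0.10).

Where does the transition state lie? The transition state lies at 28% of the stretch of the path in which the bonds change. How far has the bond change come there? Judged by how far the bond change has come at the transition state, 16% (under 40% early, over 60% late), the transition state is early; the per cent of the stretch says where it lies on the way, which is another measure. How high is the barrier? The calculation gives a barrier of 5.9 kcal/mol in electronic energy above the minimum at the reactant end of the path at B3LYP-D3(BJ)/def2-SVP in the gas phase. Beside it stands a barrier of 4.4 kcal/mol in electronic energy above the minimum at the reactant end of the path at ωB97M-V/def2-TZVP//B3LYP-D3(BJ)/def2-SVP in the gas phase. The path runs in one stage.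

At which point of the stretch does C9-O5 reach its midway mark? C9-O5 is half changed at 63% of the stretch of the path in which the bonds change. Now C9 and O5 once more, the ring atoms joined by the new bond: at 97% of the stretch of the path in which the bonds change the electronic energy at B3LYP-D3(BJ)/def2-SVP in the gas phase is 23.6 kcal/mol below the minimum at the reactant end of the path, with C9-O5 at 1.46 Å (bond order 1.00). At 97% of that stretch the path is not yet at its end: the energy there lies 10.6 kcal/mol above the minimum at the product end of the path. The step has a reaction energy in electronic energy between the minima at the two ends of the path at B3LYP-D3(BJ)/def2-SVP in the gas phase that comes to -34.2 kcal/mol. With the geometries unchanged, a better level, ωB97M-V/def2-TZVP, gives this step a reaction energy of -43.4 kcal/mol.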